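`C/[CH:2]=[CH:3]/[CH:5]=[CH2:8].c1cc(C[CH:1]=[O:4])ccn1`

A methyl group sits on C2 of the diene and hydrogen alone on C8, while the aldehyde carbon C1 carries a methylene link to a pyridine ring and stands next to the carbonyl oxygen O4: `C/[CH:2]=[CH:3]/[CH:5]=[CH2:8].c1cc(C[CH:1]=[O:4])ccn1>>C[C@@H:2]1[CH:3]=[CH:5][CH2:8][O:4][C@H:1]1Cc1ccncc1`.

Reading across the arrow, C2-C1 forms and C8-O4 forms. C1-O4 drops to a single bond. C2-C3 drops to a single bond, C5-C8 drops to a single bond, and C3-C5 rises to a double bond. The product holds a six-membered ring made of C1, C2, C3, C5, C8 and O4, with the methyl group and the pyridine-bearing methylene on neighbouring ring carbons.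

The step drawn here, read from left to right, is a hetero-Diels-Alder reaction of a diene with a heterodienophile.

Where does the path pass between these two sides? The saddle point and the minima on both sides were optimised at B3LYP-D3(BJ)/def2-SVP, and at that saddle point the reacting atoms form a ring of six atoms, exo. Every other level named here is a single point on those structures.

Two things are open: how high is the barrier, and how far does its number differ from one level to the next? The setting, unless another is named: electronic energy, B3LYP-D3(BJ)/def2-SVP, the gas phase, with a barrier measured from the separated molecules.

What does the level of the geometry itself give? The climb comes out as a barrier of 19.5 kcal/mol above the separated molecules, in electronic energy at B3LYP-D3(BJ)/def2-SVP in the gas phase. Beside it stands a reaction energy of -26.6 kcal/mol between the separate, relaxed molecules of the two sides, in electronic energy at B3LYP-D3(BJ)/def2-SVP in the gas phase.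

What happens when the same functional meets another basis set? On the same geometries the climb comes to a barrier of 23.6 kcal/mol above the separated molecules, in electronic energy at B3LYP-D3(BJ)/def2-TZVP//B3LYP-D3(BJ)/def2-SVP in the gas phase. The two sides of the step are then separated by a reaction energy of -19.5 kcal/mol between the separate, relaxed molecules of the two sides, in electronic energy at B3LYP-D3(BJ)/def2-TZVP//B3LYP-D3(BJ)/def2-SVP in the gas phase. With B3LYP-D3(BJ)/def2-SVP as the reference, B3LYP-D3(BJ)/def2-TZVP//B3LYP-D3(BJ)/def2-SVP gives a barrier, counted from the separated molecules, that is 4.1 kcal/mol higher, in electronic energy in the gas phase.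

Now the basis set stays and the functional is exchanged. What is the barrier there? The calculation arrives at a barrier of 20.9 kcal/mol above the separated molecules, in electronic energy at PBE0-D3(BJ)/def2-TZVP//B3LYP-D3(BJ)/def2-SVP in the gas phase. For the whole step it has a reaction energy of -29.5 kcal/mol between the separate, relaxed molecules of the two sides, in electronic energy at PBE0-D3(BJ)/def2-TZVP//B3LYP-D3(BJ)/def2-SVP in the gas phase. With B3LYP-D3(BJ)/def2-SVP as the reference, PBE0-D3(BJ)/def2-TZVP//B3LYP-D3(BJ)/def2-SVP gives a barrier, counted from the separated molecules, that is 1.4 kcal/mol higher, in electronic energy in the gas phase.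

One level remains, and it differs from the others in functional and in basis set alike. What does it give for this saddle point? On the same geometries it comes to a barrier of 25.0 kcal/mol above the separated molecules, in electronic energy at ωB97X-D/6-311+G(d,p)//B3LYP-D3(BJ)/def2-SVP in the gas phase. For the two sides it has a reaction energy of -27.5 kcal/mol between the separate, relaxed molecules of the two sides, in electronic energy at ωB97X-D/6-311+G(d,p)//B3LYP-D3(BJ)/def2-SVP in the gas phase. With B3LYP-D3(BJ)/def2-SVP as the reference, ωB97X-D/6-311+G(d,p)//B3LYP-D3(BJ)/def2-SVP gives a barrier, counted from the separated molecules, that is 5.5 kcal/mol higher, in electronic energy in the gas phase.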